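Which bonds have to be made and broken in `CC/[CH:9]=[N+:2](/C)[O-:3].CC(=O)[C:7]#[CH:5]>>CC[C@H:9]1[N:2](C)[O:3][C:7](C(C)=O)=[CH:5]1`?

As drawn, from left to right, this step is a 1,3-dipolar cycloaddition of a nitrone to an alkyne.

Two bonds have to be made, C9-C5 and O3-C7, and every atom of both molecules stays in the product. None of the drawn bonds has to break outright: C9-N2 drops to a single bond, and C5-C7 drops to a double bond.

Now look at what the reacting atoms carry. The left-hand molecule is the nitrone. Its carbon, C9, carries one hydrogen and an ethyl group, and a drawn double bond joins it to N2. N2 carries a methyl group and a formal positive charge. O3 is bound to N2 alone and carries a formal negative charge. The three atoms make a chain with C9 and O3 at its ends, and these two ends are the atoms that receive the new bonds.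

The right-hand molecule is a terminal alkyne, with its triple bond between C5 and C7. C5 is the terminal carbon and carries one hydrogen. C7 carries an acetyl group, attached through the carbonyl carbon of that group.

The pairing as drawn is C9 with C5 and O3 with C7: the carbon end of the nitrone meets the alkyne carbon bearing hydrogen, and the oxygen end meets the alkyne carbon bearing the acetyl group. At the saddle point the reacting atoms C9, N2, O3, C7 and C5 form a ring of five atoms.

The product holds a new five-membered ring in which oxygen and nitrogen stand side by side. C9 is now a stereocentre, drawn with one definite configuration, and N2 and O3 are both neutral.

Both barriers count from the separated molecules, at B3LYP-D3(BJ)/def2-SVP in the gas phase, with geometries and harmonic frequencies of that level; in this class two molecules meet at the saddle point.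

Vibrations keep half a quantum each even at absolute zero: the zero-point energy; its change on the way to the saddle point goes into the barrier.

This reaction's barrier: 2.9 kcal/mol in electronic energy, 3.9 kcal/mol with zero-point energy; the correction is +1.0 kcal/mol.

In the 203 reactions counted for this class the median correction is +1.1 kcal/mol, four in five from +0.8 kcal/mol to +1.4 kcal/mol.

Among these reactions a correction of +1.1 kcal/mol brought the electronic barrier to the one with zero-point energy, within a margin of 0.3 kcal/mol, in at least four cases in five.

2.9 kcal/mol plus 1.1 kcal/mol makes 4.0 kcal/mol; computed: 3.9 kcal/mol; the gap, 0.1 kcal/mol, lies inside the margin.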